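The methoxy member: `Clc1ccc([N:1]=[N+:6]=[N-:8])cc1.CO[CH:5]=[CH2:2]>>CO[C@H:5]1[N:8]=[N:6][N:1](c2ccc(Cl)cc2)[CH2:2]1`. The formyl member: `Clc1ccc([N:1]=[N+:6]=[N-:8])cc1.O=C[CH:5]=[CH2:2]>>O=C[C@H:5]1[N:8]=[N:6][N:1](c2ccc(Cl)cc2)[CH2:2]1`. The pair shown is made of two reactions of a single class: each time, from left to right as drawn, a 1,3-dipolar cycloaddition of an azide to an alkene.

Same in both: the left-hand side holds the azide `[N-:8]=[N+:6]=[N:1]c1ccc(Cl)cc1`, its chain N1, N6, N8 attached through N1 to a phenyl ring that carries chlorine at the opposite ring position, plus an alkene whose double bond joins C2, a methylene end, to C5. The right-hand side is one molecule in each member, a five-membered ring of N1, N6, N8, C5 and C2, with the chlorophenyl ring on N1. Two bonds exist there that the left-hand side lacks: N1-C2 and N8-C5, new bonds that close the ring. C2-C5 drops to a single bond, and N1-N6 drops to a single bond as well. The formal charges on N6 and N8 are gone. Every pair of atoms bonded on the left is still bonded on the right, so no link is cut.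

Now the one change. The methoxy member has a methoxy group on C5, bonded through its oxygen; the formyl member has a formyl group on C5, bonded through its carbonyl carbon. The group sits on C5 on both sides of each reaction: on an atom whose bonds change, an alkene carbon on the left and a ring carbon bonded to N8 on the right.

Only the medium changes; the reaction energies stay electronic and at B3LYP-D3(BJ)/def2-SVP; both reaction energies are defined alike: the difference between the separate, relaxed molecules of the two sides, with the left-hand side subtracted; lower means further towards the negative; at 1.0 kcal/mol or less apart, two reaction energies are too close to call; structures are not part of the comparison: reactants and products are the gas-phase ones in both media. In the gas phase the methoxy member shows a reaction energy of -26.2 kcal/mol, the formyl member one of -25.5 kcal/mol, 0.7 kcal/mol from each other: no lower member is named. The reaction energies in a conductor-like polarizable continuum model of acetonitrile are -27.5 kcal/mol (the methoxy member) and -26.2 kcal/mol (the formyl member); the two differ by 1.3 kcal/mol, with the methoxy member the lower. The formyl member's reaction energy less the methoxy member's equals the energy of an exchange on paper, in which the formyl member's reaction runs forwards and the methoxy member's backwards. Between the gas phase and the conductor-like model of acetonitrile the shifts in reaction energy are -1.3 kcal/mol for the methoxy member, -0.7 kcal/mol for the formyl member; the difference was +0.7 kcal/mol and becomes +1.3 kcal/mol: a change of 0.6 kcal/mol. For this class the count runs over 837 pairs, which draw on 758 reactions: by size, reaction energies shift by 1.0 kcal/mol in the median and differences change by 0.5 kcal/mol; eight in ten differences change by no more than 1.3 kcal/mol; 574 pairs can be ranked in the gas phase, and in the conductor-like model of acetonitrile the ranking is unchanged in 505, reversed in 8 and lost, as too close, in 61; the pairs counted for the class include this pair. In the case of one more pair from this class, the difference in the gas phase is kept as the estimate in the conductor-like model of acetonitrile, with 1.3 kcal/mol either way covering eight cases out of ten; of the 574 ranked pairs the ranking survives in 505; for a single reaction energy the median shift is 1.0 kcal/mol: at least twice a difference's 0.5 kcal/mol; whether the continuum model is right in itself, these counts do not say. This pair's own difference changes by 0.6 kcal/mol between the two settings, within the rule's 1.3 kcal/mol; in the gas phase no lower member can be named, while in the conductor-like model of acetonitrile the methoxy member lies lower.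

How often such an estimate holds was counted on some computed cases of the class; for further cases it may hold less often.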